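Let us start with what sits around the reacting atoms in `Brc1ccc([N+:5]([BH3-:6])=[CH2:3])cc1`. N5 carries the bromophenyl ring, the boron B6 and the methylene end C3, and it bears a formal plus charge. B6 bears a formal minus charge and three hydrogens, one of them H6. C3 is joined to N5 by a double bond.

We write the whole step out: `Brc1ccc([N+:5]([BH3-:6])=[CH2:3])cc1>>Brc1ccc([N:5]([BH2:6])[CH3:3])cc1`. Reading across, H6-C3 forms, B6-H6 breaks, and C3-N5 drops to a single bond.

As drawn, from left to right, this step is a hydride shift from boron to carbon in the Lewis adduct of a borane and an imine. The step starts from the Lewis adduct of the borane and the imine, and the B-N bond stays; the saddle point and the path are computed here for that adduct alone, in the gas phase.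

So we put our questions on the board. How high is the saddle point above the reactant? How far does that number move when we change the kind of energy, and how far when we change the level? We fix one convention to start from: unless the sentence names something else, read every energy as electronic energy at ωB97M-V/def2-TZVP on geometries from B3LYP-D3(BJ)/def2-SVP in the gas phase and every barrier as measured from the reactant at its lowest located minimum. The calculation gives a barrier of 26.5 kcal/mol above the reactant at its lowest located minimum, in electronic energy at ωB97M-V/def2-TZVP//B3LYP-D3(BJ)/def2-SVP in the gas phase.

Now we walk through the kinds of energy for this same saddle point. With zero-point energy included, we have a barrier of 25.0 kcal/mol above the reactant at its lowest located minimum, in electronic energy with zero-point energy at ωB97M-V/def2-TZVP//B3LYP-D3(BJ)/def2-SVP in the gas phase. The enthalpy of activation is the enthalpy of the saddle point minus the enthalpy of the reactant. Enthalpy brings us to a barrier of 24.9 kcal/mol above the reactant at its lowest located minimum, in enthalpy at ωB97M-V/def2-TZVP//B3LYP-D3(BJ)/def2-SVP in the gas phase. Free energy then gives us a barrier of 25.2 kcal/mol above the reactant at its lowest located minimum, in free energy (harmonic, 1 atm) at ωB97M-V/def2-TZVP//B3LYP-D3(BJ)/def2-SVP in the gas phase. Once the low modes get their own treatment, we write a barrier of 25.1 kcal/mol above the reactant at its lowest located minimum, in free energy (low modes after Grimme, 1 atm) at ωB97M-V/def2-TZVP//B3LYP-D3(BJ)/def2-SVP in the gas phase. The standard state is the next change, and the harmonic treatment stands at a barrier of 25.2 kcal/mol above the reactant at its lowest located minimum, in free energy (harmonic, 1 M) at ωB97M-V/def2-TZVP//B3LYP-D3(BJ)/def2-SVP in the gas phase. Beside it we write a barrier of 25.1 kcal/mol above the reactant at its lowest located minimum, in free energy (low modes after Grimme, 1 M) at ωB97M-V/def2-TZVP//B3LYP-D3(BJ)/def2-SVP in the gas phase.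

Now we hold the geometries and change the level. On the geometries optimised at B3LYP-D3(BJ)/def2-SVP, the saddle point's and those of the minima on both sides, the barrier in electronic energy above the reactant at its lowest located minimum in the gas phase comes to 26.4 kcal/mol at B3LYP-D3(BJ)/def2-SVP, 26.8 kcal/mol at M06-2X/6-31G(d), 24.5 kcal/mol at PBE0-D3(BJ)/def2-SVP, 26.5 kcal/mol at ωB97X-D/def2-TZVP and 26.5 kcal/mol at ωB97M-V/def2-TZVP. We also set each one against the geometry's own level. For the first, set against B3LYP-D3(BJ)/def2-SVP, M06-2X/6-31G(d)//B3LYP-D3(BJ)/def2-SVP moves the barrier, counted from the reactant at its lowest located minimum, by 0.4 kcal/mol: the two values count as about the same; both barriers are in electronic energy in the gas phase. For the second, set against B3LYP-D3(BJ)/def2-SVP, PBE0-D3(BJ)/def2-SVP//B3LYP-D3(BJ)/def2-SVP lowers the barrier, counted from the reactant at its lowest located minimum, by 1.9 kcal/mol; both barriers are in electronic energy in the gas phase. For the third, set against B3LYP-D3(BJ)/def2-SVP, ωB97X-D/def2-TZVP//B3LYP-D3(BJ)/def2-SVP moves the barrier, counted from the reactant at its lowest located minimum, by 0.1 kcal/mol: the two values count as about the same; both barriers are in electronic energy in the gas phase.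

That leaves the question of where the step leads. The geometry's own level gives a reaction energy of -32.4 kcal/mol between the minima at the two ends of the path, in electronic energy at B3LYP-D3(BJ)/def2-SVP in the gas phase. The path ends with a reaction energy of -32.7 kcal/mol between the minima at the two ends of the path, in electronic energy at ωB97M-V/def2-TZVP//B3LYP-D3(BJ)/def2-SVP in the gas phase.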